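On seeing `c1ccc([C:2]([CH:3]=[C:5]=[O:4])=[O:1])cc1.CCO[C:6]#[CH:7]>>CCO[c:6]1[o:1][c:2](-c2ccccc2)[cH:3][c:5](=[O:4])[cH:7]1`, the forecaster thought of two complementary partners, each polarized toward the other. The step drawn here, read from left to right, is a [4+2] cycloaddition of an alpha-oxoketene with an alkyne to a 4H-pyran-4-one. Partner A is `[O:4]=[C:5]=[CH:3][C:2](=[O:1])c1ccccc1`, which bears O1, C2, C3, O4 and C5, and partner B is `[CH:7]#[C:6]OCC`, which bears C6 and C7.

As drawn, O1 is the carbonyl oxygen of the benzoyl group, C2 carries the phenyl ring, C5 is the central carbon of the ketene, and O4 is the oxygen on C5. C6 bears the ethoxy group and C7 is the terminal carbon of the triple bond. Two bonds form, O1-C6 and C5-C7, and both join partner A to partner B. The ring closure links the two ends of the chain O1, C2, C3, C5 to the two carbons of the alkyne. The drawn product has a six-membered ring, with the phenyl group and the ethoxy group on it.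

The forecaster reasoned that C5 should be a hard and highly electrophilic site, flanked by O4 and conjugated to the benzoyl carbonyl. The forecaster argued that the ethoxy oxygen would donate its lone pair into the triple bond, and that this donation would place excess density on C7 and leave C6 electron-poor. Contact should therefore begin with C7 attacking C5. The forecaster pictured O1 capturing C6 at a later stage, once the ethoxy group had stabilized positive character on C6. At the saddle point C5-C7 should be well on its way and O1-C6 should still be long, with ring closure completing beyond it. The forecaster reasoned that a reactive ketene, a good match of the partners and the stabilization gained in the product should all help to ease the climb from the complex. The forecaster concluded that the transition state should be early, since only one bond would be seriously engaged and the heavy-atom framework would have moved little.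

The geometry of the saddle point is the place to begin. The optimised structure has C5-C7 measuring 2.14 Å at the transition state. The forecast of 2.15 Å for C5-C7 is 0.01 Å longer than the calculated value and counts as a hit. The other new bond appears with O1-C6 measuring 2.70 Å. The forecast of 2.80 Å for O1-C6 is 0.10 Å longer than the calculated value and counts as a hit. The finished ring has C5-C7 measuring 1.46 Å at the product end of the path and O1-C6 measuring 1.35 Å.

The bonding at that geometry is the next matter. Charges are IAO charges and bond orders are Wiberg bond orders in the IAO basis, at B3LYP-D3(BJ)/def2-SVP. The two new bonds stand at a C5-C7 bond order of 0.28 at the transition state and an O1-C6 bond order of 0.02. Inside partner A, the chain shows an O1-C2 bond order of 1.65, a C2-C3 bond order of 1.16 and a C3-C5 bond order of 1.48. The ketene end has an O4-C5 bond order of 1.96, and partner B has a C6-C7 bond order of 2.42. C5-C7 stands at 25% of its change in bond order, and O1-C6 stands at 2% of its change in bond order. The two forming bonds have made 13% of their change in bond order on average. At the transition state, C5-C7 is further along than O1-C6. Along the path C5-C7 changes before O1-C6, and along the path the bonds change in one stage. As to where the saddle point lies along the path, the blind forecast that the transition state would be early holds: the transition state is early.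

The distribution of charge comes next. Partner A has taken up 0.23 e of charge at the transition state, and partner B has given up 0.23 e of charge at the transition state. Partner A shows a charge of 0.51 e on C5 at the reactant end of the path beside a charge of 0.44 e on C5 at the transition state. Its carbonyl oxygen has a charge of -0.47 e on O1 at the reactant end of the path beside a charge of -0.51 e on O1 at the transition state. Partner B shows a charge of 0.16 e on C6 at the reactant end of the path beside a charge of 0.27 e on C6 at the transition state. Its terminal carbon has a charge of -0.36 e on C7 at the reactant end of the path beside a charge of -0.33 e on C7 at the transition state.

What remains is the energy of the step, which the drawn structures leave open. For the energies, barriers are counted from the complex of the two partners; unless something else is named they are given in electronic energy, in the gas phase, at ωB97M-V/def2-TZVP//B3LYP-D3(BJ)/def2-SVP. For the step as a whole the calculation gives a reaction energy of -63.4 kcal/mol in electronic energy between the minima at the two ends of the path at ωB97M-V/def2-TZVP//B3LYP-D3(BJ)/def2-SVP in the gas phase. The climb to the transition state comes out as a barrier of 13.9 kcal/mol in electronic energy above the complex of the two partners at ωB97M-V/def2-TZVP//B3LYP-D3(BJ)/def2-SVP in the gas phase. The blind forecast of 11.0 kcal/mol for the barrier in electronic energy above the complex of the two partners at ωB97M-V/def2-TZVP//B3LYP-D3(BJ)/def2-SVP in the gas phase lies 2.9 kcal/mol under the calculated value.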